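Student: In the reaction `[H]/[N:7]=[O+:9]/[CH2-:2].[H]/N=[CH:4]/C>>[H]/N=[C:4](/C)[CH2:2][O:9][NH2:7]`, what happens to the bonds along the way, and how high is the climb?

Tutor: Begin with the ring in which everything happens. Five atoms make it up: C2, O9 and N7 of `[H]/[N:7]=[O+:9]/[CH2-:2]`, and C4 and H4 of `[H]/N=[CH:4]/C`. Go round it once. C2 is the methylene end with the formal negative charge, it is bonded to O9, which carries the formal positive charge, and O9 is doubly bonded to N7. On the other molecule, C4 is the imine carbon, which holds a methyl group and the hydrogen H4.

Now compare this with the product `[H]/N=[C:4](/C)[CH2:2][O:9][NH2:7]`. C2-C4 forms, which joins the two molecules through carbon. N7-H4 forms as well, and C4-H4 breaks, so the hydrogen leaves the imine carbon and ends on the nitrogen at the other end of the three-atom unit. The imine double bond of C4 to its own nitrogen is drawn the same on both sides.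

That leaves several things open. Where along the path does the transition state lie? How far have the two new bonds come there? How high is the barrier? And where do the atoms stand at the end of the stretch?

Two conventions are needed for the walk. For the bonds, bond orders are Wiberg bond orders in the IAO basis and charges are IAO charges. For the energies, energies are given in electronic energy at B3LYP-D3(BJ)/def2-SVP in the gas phase, unless something else is named, and a barrier is counted from the complex of the two partners.

Look at the ring close to the top of the profile, and keep an eye on H4 between its two neighbours and on the gap between the two carbons: 51% into the stretch of the path in which the bonds change, the electronic energy at B3LYP-D3(BJ)/def2-SVP in the gas phase stands at 15.9 kcal/mol above the complex of the two partners; C2-C4 is 2.18 Å long (bond order 0.33), N7-H4 is 1.54 Å long (0.29), C4-H4 is 1.22 Å long (0.64).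

As for the place of the saddle point, the transition state lies at 52% of the stretch of the path in which the bonds change. For the climb itself the calculation gives a barrier of 16.0 kcal/mol in electronic energy above the complex of the two partners at B3LYP-D3(BJ)/def2-SVP in the gas phase. On the same geometry the calculation also gives a barrier of 16.9 kcal/mol in electronic energy above the complex of the two partners at ωB97M-V/def2-TZVP//B3LYP-D3(BJ)/def2-SVP in the gas phase.

Which of the two new bonds has come further at that point? By the calculation, C2-C4 and N7-H4 are about equally far along at the transition state. For the saddle point as a whole, judged by how far the bond changes have come, the transition state is early. Is there any pause on the way? The calculation finds that the path has a single stage.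

What remains is the product end. Look once more at the same three bonds, at where H4 now sits, and at the energy: 100% into the stretch of the path in which the bonds change, the electronic energy at B3LYP-D3(BJ)/def2-SVP in the gas phase stands at -37.2 kcal/mol above the complex of the two partners; C2-C4 is 1.74 Å long (bond order 0.88), N7-H4 is 1.04 Å long (0.89), C4-H4 is 2.07 Å long (0.03).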